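The groups at the reacting atoms can be read off the drawing: `CC[C:4]#[N+:9][CH2-:6].C[C:3](C)=[CH:1]OC(F)(F)F>>CC[C:4]1=[N:9][CH2:6][C@@H:1](OC(F)(F)F)[C:3]1(C)C`. The step drawn here, read from left to right, is a 1,3-dipolar cycloaddition of a nitrile ylide to an alkene. In the nitrile ylide `[CH2-:6][N+:9]#[C:4]CC`, C4 carries an ethyl group and is joined to N9 by a triple bond. N9 bears the positive formal charge and is bonded to C6, a methylene end that bears the negative formal charge. C4 and C6 are thus the two ends of a three-atom unit, and these ends are the atoms that react. The alkene `C[C:3](C)=[CH:1]OC(F)(F)F` has its double bond between C3 and C1. C3 bears two methyl groups and no hydrogen, while C1 bears one hydrogen and a trifluoromethoxy group attached through its oxygen. Two bonds form in the step. C4-C3 forms between the ethyl-bearing end of the ylide and the dimethyl-substituted alkene carbon, and C6-C1 forms between the methylene end and the oxygen-bearing alkene carbon. C3-C1 drops to a single bond. The product `CC[C:4]1=[N:9][CH2:6][C@@H:1](OC(F)(F)F)[C:3]1(C)C` is a neutral five-membered ring of C4, N9, C6, C1 and C3, with a double bond between C4 and N9. C3 now has four carbon neighbours, and C1 is a stereocentre. The two barriers are taken from the separated molecules; one level serves throughout, B3LYP-D3(BJ)/def2-SVP, for geometries and harmonic frequencies too; free energies are for ideal gases at 1 atm each, 298.15 K; in this class two molecules meet at the saddle point. The Gibbs free energy of activation is the electronic barrier plus the changes in zero-point energy and thermal enthalpy, plus the entropy term, which is minus the temperature times the change in entropy. This step's barrier goes from 5.6 kcal/mol in electronic energy to 19.5 kcal/mol in free energy: by +13.9 kcal/mol. At the saddle point the two partners travel and tumble as one body; the free motion that is lost shows in the entropy term, +13.3 kcal/mol by itself. A median correction of +13.2 kcal/mol comes from 250 counted steps of the class; the range +12.6 kcal/mol to +13.9 kcal/mol covers four of five; the step told here lies at the upper end of that range. With only the electronic barrier of a further step in hand: add 13.2 kcal/mol, keep 0.7 kcal/mol as margin; at least four of five counted steps lay inside. 5.6 kcal/mol plus 13.2 kcal/mol makes 18.8 kcal/mol; computed: 19.5 kcal/mol; the gap, 0.7 kcal/mol, lies inside the margin.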